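Student: How close can one get to the barrier and the transition state of this ring closure by looking at the structures alone?

Let us take one case and go through it item by item. The forecaster could see the two drawn structures, the open aldehyde `C[C@H](CO[CH3:2])[CH:8]=[O:7]` and the cyclic alcohol `C[C@@H]1CO[CH2:2][C@@H:8]1[OH:7]`, and it was told which bonds change. It saw no energy, no length and no bond order from the calculation.

What the drawings say is plain enough. C2 is the methyl carbon of the methoxy group, and H2 is one of its hydrogens. C8 is the aldehyde carbon and O7 its oxygen. The bond C2-C8 forms, the bond O7-H2 forms, and the bond C2-H2 breaks. The bond C8-O7 drops to a single bond. The product is a five-membered ring that holds the ether oxygen and carries a hydroxyl group next to the carbon with the methyl group. At the saddle point the reacting atoms C2, H2, O7 and C8 form a ring of four atoms.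

From that tight four-atom arrangement the forecaster reasoned that the hydrogen shift would be electronically disfavoured. It reasoned that no pi bond on the C2 side could offset this, so the barrier should be very high. The forecaster thought the ether oxygen beside C2 would help somewhat, and it thought the tether would keep the reacting ends near each other. The forecaster argued that the overall change should release energy, which it thought would pull the transition state toward the reactant side. Against that, the forecaster pictured the hydrogen forced roughly midway between its two heavy atoms, and it expected the new carbon-carbon bond to be advanced before the hydrogen could reach the oxygen. The transition state should then be central. For the lengths, the forecaster expected a still stretched carbon-carbon contact and an oxygen-hydrogen distance somewhat beyond that of a finished hydroxyl group.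

Now the geometry of the optimised saddle point. The carbon-carbon contact appears with C2-C8 at 2.01 Å at the transition state, against C2-C8 at 1.53 Å at the product end of the path. The blind forecast of 2.10 Å for C2-C8 at the transition state was 0.09 Å too long, which counts as a hit. The hydrogen on its way to the oxygen is found with O7-H2 at 1.33 Å, while the bond it leaves stands with C2-H2 at 1.40 Å. On the oxygen side of the transfer, the forecast of 1.30 Å for O7-H2 was 0.03 Å too short, which counts as a hit. The vibration that carries the molecule across has a single imaginary frequency of 2064i cm-1; within it, C2-H2 makes up 56% of the stretching of the three forming and breaking bonds in the imaginary mode and O7-H2 makes up 44% of the stretching of the three forming and breaking bonds in the imaginary mode.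

Next the height of the climb. A word on convention: what follows is electronic energy at ωB97M-V/def2-TZVP on geometries from B3LYP-D3(BJ)/def2-SVP in the gas phase wherever nothing else is named, with each barrier counted from the minimum at the reactant end of the path. The calculation finds a barrier of 76.5 kcal/mol in electronic energy above the minimum at the reactant end of the path at ωB97M-V/def2-TZVP//B3LYP-D3(BJ)/def2-SVP in the gas phase. The blind forecast of 58.0 kcal/mol for the barrier in electronic energy above the minimum at the reactant end of the path at ωB97M-V/def2-TZVP//B3LYP-D3(BJ)/def2-SVP in the gas phase was 18.5 kcal/mol too low. Across the whole step it gives a reaction energy of -10.2 kcal/mol in electronic energy between the minima at the two ends of the path at ωB97M-V/def2-TZVP//B3LYP-D3(BJ)/def2-SVP in the gas phase.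

What remains is where the saddle point lies between the two ends. Here by bond order is meant the Wiberg bond order in the IAO basis, by charge the IAO charge, at B3LYP-D3(BJ)/def2-SVP. Bond by bond, C2-H2 has made 72% of its change in bond order at the transition state, C2-C8 has made 43% of its change in bond order, and O7-H2 has made 27% of its change in bond order. As a mean, the three forming and breaking bonds have made 47% of their change in bond order on average. Regarding its position along the path, the blind forecast that the transition state would be central holds: this is a central transition state.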